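Start with what sits on the reacting atoms: `C[N:8]=[C:1]=Nc1ncco1.C[C:3](=[O:5])[OH:9]>>C[NH:8]/[C:1](=N/c1ncco1)[O:5][C:3](C)=[O:9]`. As drawn, from left to right, this step is an addition of a carboxylic acid to a carbodiimide over a ring of six, giving the O-acylisourea. In the carbodiimide, C1 is the central carbon, double-bonded to N8 on one side and to an unlabelled nitrogen on the other. N8 carries a methyl group. The unlabelled nitrogen carries an oxazole ring, attached through the ring carbon between the ring oxygen and the ring nitrogen. That ring has five atoms. The acid is acetic acid: C3 carries a methyl group, a double bond to O5 and a single bond to O9, and O9 carries H9. Now the bond changes. H9 passes from O9 to N8: the O9-H9 bond breaks and the N8-H9 bond forms. The new C1-O5 bond joins the two molecules, and N8-C1 drops to a single bond. At the acid end, O5-C3 drops to a single bond and C3-O9 rises to a double bond. In the product, N8 bears the methyl group, the former H9 and C1, and C1 is bonded to three heteroatoms: N8, O5 and the nitrogen that holds the ring. Every barrier is taken from the separated molecules; one level serves throughout, B3LYP-D3(BJ)/def2-SVP, and the energies are electronic; every structure stays as optimised in the gas phase; a solvent model changes the energy alone. This step's barrier is 5.2 kcal/mol in the gas phase and 8.4 kcal/mol in a conductor-like polarizable continuum model of acetonitrile: a change of +3.2 kcal/mol. In the class as counted, 53 steps, the median of the shifts is +4.2 kcal/mol, and +2.9 kcal/mol to +4.7 kcal/mol is the span of eight in ten; this step does not belong to those counted and lies within that span. For a further step that belongs to this class, the barrier in the conductor-like model of acetonitrile is estimated as the one in the gas phase plus 4.2 kcal/mol, plus or minus 1.3 kcal/mol (so far does the span reach from its median); what the margin covers is the shift's spread among the counted steps, not a model's error. For the step at hand, 5.2 kcal/mol plus 4.2 kcal/mol gives 9.4 kcal/mol; computed in the conductor-like model of acetonitrile, the barrier is 8.4 kcal/mol, a distance of 1.0 kcal/mol, inside the margin; had nothing been added, 3.2 kcal/mol would lie between the two. This step's gas-phase barrier is better taken from ωB97M-V/def2-TZVP, which on the same geometries gives 11.1 kcal/mol.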